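Bonds for `CO/[C:8](=[N:7]\C)[N-:5][N+:4]#[C:1]c1ccc(Cl)cc1>>CO[c:8]1[n:7](C)[c:1](-c2ccc(Cl)cc2)[n:4][n:5]1`: C1-N7 has to form, and no bond is drawn as breaking. Reading the left side, N5 carries the minus charge and N4 the plus charge. C1 bears the chlorophenyl ring and is triple-bonded to N4. N5 is bonded to N4 and to C8. C8 bears the methoxy group and is double-bonded to N7, which carries a methyl group. The chain therefore runs C1, N4, N5, C8, N7, and joining its two ends closes a ring. The product has a five-membered ring. C1-N4 is drawn triple on the left, C8-N7 double and N5-C8 single; on the right all three are ring bonds. The step drawn here, read from left to right, is a ring closure of an N-imidoyl nitrile imine to a 4H-1,2,4-triazole.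

How high is the saddle point on this path? How much does that number move with the kind of energy, and with the place where the count starts? Convention for these notes: energies are given in electronic energy at ωB97M-V/def2-TZVP//B3LYP-D3(BJ)/def2-SVP in the gas phase and a barrier is counted from the reactant at its lowest located minimum, unless something else is named. For this step the calculation finds a barrier of 4.7 kcal/mol in electronic energy above the reactant at its lowest located minimum at ωB97M-V/def2-TZVP//B3LYP-D3(BJ)/def2-SVP in the gas phase.

Now the kinds of energy, one term at a time. Zero-point energy is the vibrational energy a molecule keeps even in its lowest quantum state. With that term included, the step shows a barrier of 4.3 kcal/mol in electronic energy with zero-point energy above the reactant at its lowest located minimum at ωB97M-V/def2-TZVP//B3LYP-D3(BJ)/def2-SVP in the gas phase. Enthalpy is the next stop, with a barrier of 3.8 kcal/mol in enthalpy above the reactant at its lowest located minimum at ωB97M-V/def2-TZVP//B3LYP-D3(BJ)/def2-SVP in the gas phase. As a cross-check, at B3LYP-D3(BJ)/def2-SVP in the gas phase, enthalpy in place of electronic energy moves the barrier, counted from the reactant at its lowest located minimum, by 0.9 kcal/mol: the two values count as about the same. Free energy comes after that, and the step stands at a barrier of 4.6 kcal/mol in free energy (harmonic, 1 atm) above the reactant at its lowest located minimum at ωB97M-V/def2-TZVP//B3LYP-D3(BJ)/def2-SVP in the gas phase. Now the low modes get their own treatment, which leaves a barrier of 4.7 kcal/mol in free energy (low modes after Grimme, 1 atm) above the reactant at its lowest located minimum at ωB97M-V/def2-TZVP//B3LYP-D3(BJ)/def2-SVP in the gas phase.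

Then the standard state. The harmonic route gives a barrier of 4.6 kcal/mol in free energy (harmonic, 1 M) above the reactant at its lowest located minimum at ωB97M-V/def2-TZVP//B3LYP-D3(BJ)/def2-SVP in the gas phase. The low-mode route gives a barrier of 4.7 kcal/mol in free energy (low modes after Grimme, 1 M) above the reactant at its lowest located minimum at ωB97M-V/def2-TZVP//B3LYP-D3(BJ)/def2-SVP in the gas phase.

Where does the count start? One further zero is available for this single molecule. The step then shows a barrier of 4.7 kcal/mol in electronic energy above the minimum at the reactant end of the path at ωB97M-V/def2-TZVP//B3LYP-D3(BJ)/def2-SVP in the gas phase.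

Where does the step lead? The step has a -51.0 kcal/mol reaction energy in electronic energy between the minima at the two ends of the path at B3LYP-D3(BJ)/def2-SVP in the gas phase. It also has a -58.8 kcal/mol reaction energy in electronic energy between the minima at the two ends of the path at ωB97M-V/def2-TZVP//B3LYP-D3(BJ)/def2-SVP in the gas phase.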